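Which bonds have to be made and broken, atom by atom, on the way from left to right in `C[C:5]1(C)[O:6][CH:8]=[C:4]1c1cccc(F)c1>>C[C:5](C)=[C:4](c1cccc(F)c1)[CH:8]=[O:6]`? The step drawn here, read from left to right, is a four-electron ring opening of a 2H-oxete. Take the reactant: you have a four-membered ring of C5, O6, C8 and C4, with oxygen as its one heteroatom, and the ring's double bond joins C4 and C8. What sits on the reacting atoms? C5 carries two methyl groups, C4 carries a phenyl ring with fluorine in the meta position, and C8 carries one hydrogen. Now the changes. O6-C5 breaks, and that is the one bond drawn as lost; no new bond joins two atoms that were apart in the reactant. What happens to the other ring bonds? O6-C8 rises to a double bond. C4-C5 rises to a double bond, and C8-C4 drops to a single bond. What do you have on the right? The product is an open-chain aldehyde, with C8 as its aldehyde carbon and O6 as its carbonyl oxygen. Barriers are told in electronic energy, at B3LYP-D3(BJ)/def2-SVP; the structures are the gas-phase ones throughout, and a solvent model is laid on them in single-point calculations; the zero of every barrier is the reactant at its lowest located minimum. For this step the calculation gives a barrier of 22.3 kcal/mol in a conductor-like polarizable continuum model of acetonitrile and of 22.4 kcal/mol in the SMD (solvation model based on density) continuum model of acetonitrile; the shift with the change of model is +0.1 kcal/mol. Looking at all 318 counted steps of this class, a median shift of +0.3 kcal/mol is found, and a span of +0.1 kcal/mol to +0.5 kcal/mol for eight of ten; this step is one of the counted; it lies at the lower edge of that span. Should a further step of the class come up, the barrier in the conductor-like model of acetonitrile plus 0.3 kcal/mol serves as the estimate of the one in the SMD model of acetonitrile, in most cases within 0.2 kcal/mol, the span's greatest distance from the median; no error of a continuum model is in that margin, only the spread of the shift; at 0.2 kcal/mol the margin is over half of the median's 0.3 kcal/mol: the rule says which way the barrier shifts rather than how far. On the present step 22.3 kcal/mol plus 0.3 kcal/mol comes out at 22.6 kcal/mol; in the SMD model of acetonitrile the calculation finds 22.4 kcal/mol, so that 0.2 kcal/mol lies between the two, inside the margin; with nothing added the gap would be 0.1 kcal/mol: on this step the rule does worse than leaving the barrier as it is.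

How often such an estimate holds was counted on some computed cases of the class; for further cases it may hold less often.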